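`COc1ccc(N=[C:1]=[N:6]C)cc1.[O:8]=[CH:9][OH:3]>>COc1ccc(/N=[C:1](/[NH:6]C)[O:8][CH:9]=[O:3])cc1`

`COC(=O)c1ccc(N=[C:1]=[N:6]C)cc1.[O:8]=[CH:9][OH:3]>>COC(=O)c1ccc(/N=[C:1](/[NH:6]C)[O:8][CH:9]=[O:3])cc1`

Taken from left to right as drawn, each of the two reactions is an addition of a carboxylic acid to a carbodiimide over a ring of six, giving the O-acylisourea.

The acid is the same in the 4-methoxyphenyl member and the 4-(methoxycarbonyl)phenyl member, and so are the atoms that react. On the left-hand side of each stand two separate molecules. One is the acid, whose carbon C9 carries the doubly bonded O8 and the singly bonded O3, with H3 on O3. The other is the carbodiimide, whose central carbon C1 is doubly bonded to N6, the nitrogen with the methyl group, and doubly bonded as well to a second nitrogen, the one with the benzene ring. On the right-hand side of each stands a single molecule, in which the acid's carbon is tied through oxygen to C1. Two bonds are new there: N6-H3 forms, and C1-O8 forms. One bond is gone: O3-H3 breaks. In the drawing, C9-O3 rises to a double bond, O8-C9 drops to a single bond and N6-C1 drops to a single bond. The one group that is changed is the ring substituent: a methoxy group in the 4-methoxyphenyl member, a methyl ester group in the 4-(methoxycarbonyl)phenyl member. On both sides it sits at the para position of the benzene ring, counted from the ring carbon that holds the second nitrogen, and that nitrogen is bonded to C1. The group stands on none of the atoms whose bonds change and next to none of them; it is further off.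

Neither the level nor the medium changes: each number is a reaction energy at B3LYP-D3(BJ)/def2-SVP in the gas phase; right-hand side less left-hand side, taken between the separate, relaxed molecules of the two sides: that is either member's reaction energy; lower means further towards the negative; at 1.0 kcal/mol or less apart, two reaction energies are too close to call; the structures of reactants and products were optimised once, at B3LYP-D3(BJ)/def2-SVP, and their harmonic frequencies come from that level too; the conditions behind a free energy are an ideal gas at 1 atm for each molecule, and 298.15 K; both reactions join two molecules into one; the entropy lost with the free motion of two molecules enters only the free energy, with a plus sign.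

The 4-methoxyphenyl member's reaction energy in electronic energy amounts to -19.6 kcal/mol, the 4-(methoxycarbonyl)phenyl member's to -20.7 kcal/mol, so that the 4-(methoxycarbonyl)phenyl member lies 1.1 kcal/mol lower.

The reaction energies in free energy are -4.3 kcal/mol (the 4-methoxyphenyl member) and -5.2 kcal/mol (the 4-(methoxycarbonyl)phenyl member), 0.9 kcal/mol from each other: no lower member is named.

The difference, the 4-(methoxycarbonyl)phenyl member's reaction energy less the 4-methoxyphenyl member's, is itself a reaction energy: that of a formal exchange, the 4-(methoxycarbonyl)phenyl member's reaction run forwards and the 4-methoxyphenyl member's run backwards.

On going from electronic energy to free energy the reaction energy of the 4-methoxyphenyl member shifts by +15.3 kcal/mol, the one of the 4-(methoxycarbonyl)phenyl member by +15.5 kcal/mol; with its sign, the difference is -1.1 kcal/mol before and -0.9 kcal/mol after the change, 0.2 kcal/mol apart.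

In this class, where 38 pairs of 38 reactions are counted, signs aside, the median is 15.0 kcal/mol for a reaction energy's shift and 0.4 kcal/mol for a difference's change, and 1.0 kcal/mol bounds the change in eight pairs out of ten; ranking is possible in electronic energy for 11 pairs: in free energy the ranking comes out the same in 7, opposite in none, too close to call in 4; this pair is one of the pairs counted for the class.

Given a further pair from this class, take the difference in free energy to be its value in electronic energy: within 1.0 kcal/mol of that value eight times out of ten; the ranking is kept in 7 of 11 ranked pairs; single reaction energies are shifted at least twice as much, 15.0 kcal/mol against 0.4 kcal/mol in the median; the accuracy of the harmonic treatment is not what these counts test.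

The rule, applied to this pair, misses by 0.2 kcal/mol, within the 1.0 kcal/mol allowed; the 4-(methoxycarbonyl)phenyl member lies lower in electronic energy, while in free energy no lower member can be named.

How often such an estimate holds was counted on some computed cases of the class; for further cases it may hold less often.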